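At the reactant end of the path stand the atoms on the left of `C/[C:2]([N:9]=[N+:4]=[N-:1])=[N:5]\c1ccc(-c2ccoc2)cc1>>C[c:2]1[n:9][n:4][n:1][n:5]1-c1ccc(-c2ccoc2)cc1`. The step drawn here, read from left to right, is an azide-tetrazole ring closure. Both sides hold the same atoms, so one molecule rearranges and no atom joins or leaves. On the left, C2 carries the methyl group and is joined by a double bond to N5 and by a single bond to N9. N5 bears a benzene ring, and the position opposite on that ring carries a furan ring; neither ring appears among the bonds that change. From N9 the azide chain runs on through N4 to N1, with a formal positive charge on N4 and a formal negative charge on N1. N1 and N5 stand at the two open ends of the chain C2, N9, N4, N1, with N5 attached to C2. The product `C[c:2]1[n:9][n:4][n:1][n:5]1-c1ccc(-c2ccoc2)cc1` holds a five-membered ring of one carbon and four nitrogen atoms. The ring atoms run in the sequence C2, N9, N4, N1, N5, and the ring closes through N5-N1, the one new bond of the step. In C2-N9, N5-C2 and N4-N1 the atoms stay joined, and what changes in these three bonds is the bond order.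

The structures leave the energies and the course of the path open. Throughout, charges are IAO charges and bond orders are Wiberg bond orders in the IAO basis. For the energies, the level is B3LYP-D3(BJ)/def2-SVP in the gas phase and the energies are given in electronic energy, unless something else is named; a barrier is counted from the minimum at the reactant end of the path.

Where on the path does the transition state lie? The transition state comes at 33% of the stretch of the path in which the bonds change. Judged by how far the bond changes have come, the transition state is early. How far has N5-N1 come at that point? At 33% of the stretch of the path in which the bonds change the electronic energy at B3LYP-D3(BJ)/def2-SVP in the gas phase is 14.0 kcal/mol above the minimum at the reactant end of the path, with N5-N1 at 2.17 Å (bond order 0.33). And how high is the barrier? The calculation puts the climb at a 14.0 kcal/mol barrier in electronic energy above the minimum at the reactant end of the path at B3LYP-D3(BJ)/def2-SVP in the gas phase, beside a 14.8 kcal/mol barrier in electronic energy above the minimum at the reactant end of the path at ωB97M-V/def2-TZVP//B3LYP-D3(BJ)/def2-SVP in the gas phase. How many stages does the path have? The path runs in one stage.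

The new bond N5-N1 is the one to read again, and at 99% of the stretch of the path in which the bonds change the electronic energy at B3LYP-D3(BJ)/def2-SVP in the gas phase is 6.4 kcal/mol below the minimum at the reactant end of the path, with N5-N1 at 1.43 Å (bond order 1.11). At 99% of that stretch the path is not yet at its end: the energy there lies 5.6 kcal/mol above the minimum at the product end of the path. The calculation assigns the step a -12.0 kcal/mol reaction energy in electronic energy between the minima at the two ends of the path at B3LYP-D3(BJ)/def2-SVP in the gas phase.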